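`CC[C:3](C)=[N+:7]=[N-:2].C/[CH:5]=[CH:6]\CC#N`

Let us start with what stands on the board. C3 carries an ethyl group and a methyl group and is joined to N7, and N2 sits at the end of that chain. On the alkene, C5 carries a methyl group, while C6 carries a methylene that leads to the cyano group. The step as drawn is `CC[C:3](C)=[N+:7]=[N-:2].C/[CH:5]=[CH:6]\CC#N>>CC[C@@:3]1(C)[N:7]=[N:2][C@H:6](CC#N)[C@@H:5]1C`.

The step drawn here, read from left to right, is a 1,3-dipolar cycloaddition of a diazo compound to an alkene.

Two bonds form, C3-C5 and N2-C6, and a ring of five atoms closes. C3-N7 drops to a single bond, and so does C5-C6.

From these structures one would expect the two alkyl groups on C3 to make the diazo partner more nucleophilic. The forecaster judged that the cyano group would act only weakly from its distance. The forecaster concluded that the alkene would offer little electronic acceleration. The forecaster pictured the new quaternary centre at C3 and the cis substituents on C5 and C6 pressing on the forming bonds. It expected a barrier noticeably above that of the unsubstituted parent pair. The forecaster reasoned that trading two pi bonds for two new single bonds should release a great deal of energy. It thought the alkyl groups and the substituted ring would give some of that back. It expected a clearly exothermic reaction.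

Now we fix our ground: here the level is ωB97M-V/def2-TZVP//B3LYP-D3(BJ)/def2-SVP in the gas phase, energies are told in electronic energy and a barrier is measured from the separated molecules, save where something else is named. We begin with the bare electronic energy, where the calculation finds a barrier of 11.0 kcal/mol above the separated molecules, in electronic energy at ωB97M-V/def2-TZVP//B3LYP-D3(BJ)/def2-SVP in the gas phase. The blind forecast of 24.0 kcal/mol for the barrier in electronic energy above the separated molecules at ωB97M-V/def2-TZVP//B3LYP-D3(BJ)/def2-SVP in the gas phase came out 13.0 kcal/mol too high.

That is one number for this saddle point, and we can go through the others in turn. Zero-point energy is the vibrational energy that a molecule keeps even in its lowest state. With that term we have a barrier of 12.7 kcal/mol above the separated molecules, in electronic energy with zero-point energy at ωB97M-V/def2-TZVP//B3LYP-D3(BJ)/def2-SVP in the gas phase. Enthalpy comes next, with a barrier of 11.7 kcal/mol above the separated molecules, in enthalpy at ωB97M-V/def2-TZVP//B3LYP-D3(BJ)/def2-SVP in the gas phase. The free energy brings a barrier of 27.4 kcal/mol above the separated molecules, in free energy (harmonic, 1 atm) at ωB97M-V/def2-TZVP//B3LYP-D3(BJ)/def2-SVP in the gas phase. Treating the low modes after Grimme gives a barrier of 27.3 kcal/mol above the separated molecules, in free energy (low modes after Grimme, 1 atm) at ωB97M-V/def2-TZVP//B3LYP-D3(BJ)/def2-SVP in the gas phase. Now we move the standard state, and the harmonic treatment gives a barrier of 25.5 kcal/mol above the separated molecules, in free energy (harmonic, 1 M) at ωB97M-V/def2-TZVP//B3LYP-D3(BJ)/def2-SVP in the gas phase. The low-mode treatment in that same standard state gives a barrier of 25.4 kcal/mol above the separated molecules, in free energy (low modes after Grimme, 1 M) at ωB97M-V/def2-TZVP//B3LYP-D3(BJ)/def2-SVP in the gas phase.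

Our zero so far has been the separated molecules. The two partners can also meet in a complex, and from there the calculation has a barrier of 16.4 kcal/mol above the complex of the two partners, in electronic energy at ωB97M-V/def2-TZVP//B3LYP-D3(BJ)/def2-SVP in the gas phase. The same zero carries a barrier of 19.4 kcal/mol above the complex of the two partners, in free energy (low modes after Grimme, 1 atm) at ωB97M-V/def2-TZVP//B3LYP-D3(BJ)/def2-SVP in the gas phase.

Where does the step lead? We have a reaction energy of -36.2 kcal/mol between the minima at the two ends of the path, in electronic energy at ωB97M-V/def2-TZVP//B3LYP-D3(BJ)/def2-SVP in the gas phase. We also note a reaction energy of -27.8 kcal/mol between the minima at the two ends of the path, in electronic energy at B3LYP-D3(BJ)/def2-SVP in the gas phase. The step has a reaction energy of -42.8 kcal/mol between the separate, relaxed molecules of the two sides, in electronic energy at ωB97M-V/def2-TZVP//B3LYP-D3(BJ)/def2-SVP in the gas phase. The blind forecast of -30.0 kcal/mol for the reaction energy in electronic energy between the separate, relaxed molecules of the two sides at ωB97M-V/def2-TZVP//B3LYP-D3(BJ)/def2-SVP in the gas phase came out 12.8 kcal/mol too high.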